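The azide `C=CC[N:5]=[N+:1]=[N-:4]` carries an allyl group on N5, with N1 in the middle of the chain and N4 at its free end. The alkyne `[CH:3]#[C:7]c1ccoc1` carries a furan ring on C7 and a hydrogen on C3. The step is drawn as `C=CC[N:5]=[N+:1]=[N-:4].c1cc([C:7]#[CH:3])co1>>C=CC[n:5]1[n:1][n:4][cH:3][c:7]1-c1ccoc1`. The step drawn here, read from left to right, is a 1,3-dipolar cycloaddition of an azide to an alkyne. Two bonds form, N5-C7 and N4-C3, and a triazole ring of five atoms closes. The allyl group and the furan ring end up on adjacent ring atoms.

The forecaster reasoned that the allyl azide should behave like an ordinary alkyl azide. It reasoned that conjugation with the furan ring should ease the addition somewhat, yet the neighbouring placement of the two groups should add a small cost. The forecaster thought that the addition would still not be fast. The forecaster argued that two new sigma bonds would replace one pi bond of the alkyne and one of the azide, and that an aromatic triazole ring would form. It reasoned that this exchange should release energy, and that the lost conjugation between alkyne and furan should temper the release slightly.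

Unless something else is named, an energy here is an electronic energy at ωB97M-V/def2-TZVP on geometries from B3LYP-D3(BJ)/def2-SVP in the gas phase and a barrier is counted from the separated molecules. For the climb to the saddle point, the calculation gives a barrier of 18.9 kcal/mol in electronic energy above the separated molecules at ωB97M-V/def2-TZVP//B3LYP-D3(BJ)/def2-SVP in the gas phase. On the height of that climb, the blind forecast of 25.0 kcal/mol for the barrier in electronic energy above the separated molecules at ωB97M-V/def2-TZVP//B3LYP-D3(BJ)/def2-SVP in the gas phase proved 6.1 kcal/mol too high.

The two partners also form a complex at the reactant end of the path. This second starting point yields a barrier of 22.9 kcal/mol in electronic energy above the complex of the two partners at ωB97M-V/def2-TZVP//B3LYP-D3(BJ)/def2-SVP in the gas phase. Counted from the complex of the two partners the barrier in electronic energy at B3LYP-D3(BJ)/def2-SVP in the gas phase is 6.1 kcal/mol higher than counted from the separated molecules. One caution: in a basis of this size each partner borrows the other's basis functions once the two are close, which lowers the complex and the transition state by a few kcal/mol against the separated molecules (basis-set superposition).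

The geometries can also stay fixed while the energy is evaluated anew. With the saddle point and the minima on both sides kept as optimised at B3LYP-D3(BJ)/def2-SVP, the barrier in electronic energy above the separated molecules in the gas phase comes to 12.9 kcal/mol at B3LYP-D3(BJ)/def2-SVP, 19.9 kcal/mol at B3LYP/6-31G(d), 16.7 kcal/mol at M06-2X/6-31G(d) and 18.9 kcal/mol at ωB97M-V/def2-TZVP. From B3LYP-D3(BJ)/def2-SVP to B3LYP/6-31G(d)//B3LYP-D3(BJ)/def2-SVP the barrier, counted from the separated molecules, rises by 7.0 kcal/mol; both barriers are in electronic energy in the gas phase. Next to it, from B3LYP-D3(BJ)/def2-SVP to M06-2X/6-31G(d)//B3LYP-D3(BJ)/def2-SVP the barrier, counted from the separated molecules, rises by 3.8 kcal/mol; both barriers are in electronic energy in the gas phase.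

What remains is where the step leads. The step has a reaction energy that comes to -70.2 kcal/mol in electronic energy between the minima at the two ends of the path at ωB97M-V/def2-TZVP//B3LYP-D3(BJ)/def2-SVP in the gas phase. It also has a reaction energy that comes to -67.6 kcal/mol in electronic energy between the minima at the two ends of the path at B3LYP-D3(BJ)/def2-SVP in the gas phase. The same step shows a reaction energy that comes to -75.3 kcal/mol in electronic energy between the separate, relaxed molecules of the two sides at ωB97M-V/def2-TZVP//B3LYP-D3(BJ)/def2-SVP in the gas phase. The blind forecast of -62.0 kcal/mol for the reaction energy in electronic energy between the separate, relaxed molecules of the two sides at ωB97M-V/def2-TZVP//B3LYP-D3(BJ)/def2-SVP in the gas phase proved 13.3 kcal/mol too high.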